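`C[Si](C)(C)[C-:8]([CH:5]=[CH2:3])[N+:9](C)=[CH2:7]>>C[Si](C)(C)[C:8]1=[CH:5][CH2:3][CH2:7][N:9]1C`

`C[N+:9]([C-:8](c1ccccc1F)[CH:5]=[CH2:3])=[CH2:7]>>C[N:9]1[C:8](c2ccccc2F)=[CH:5][CH2:3][CH2:7]1`

The two reactions drawn here belong to one class: read from left to right, each is a 1,5-electrocyclisation of a C-vinyl azomethine ylide.

Both reactions start from the same skeleton and end in the same kind of ring. In each reactant N9 carries a methyl group and a formal plus charge and is double-bonded to the methylene end C7; it is also bonded to C8, which carries a formal minus charge. C8 holds a vinyl group, with C5 double-bonded to the methylene end C3. Read as a chain, that is C7, N9, C8, C5, C3: five atoms with a methylene carbon at each end. The reaction joins those ends: C7-C3 forms as a new carbon-carbon bond. In the same step N9-C7 drops to a single bond, C5-C3 drops to a single bond, and C8-C5 rises to a double bond. No bond breaks, and the formal charges are gone in the products.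

The one group that differs sits on C8: the trimethylsilyl member has a silicon with three methyl groups there, the 2-fluorophenyl member a benzene ring with a fluorine on the carbon next to the point of attachment. C8 is neither end of the new bond; it lies between N9 and C5, each of which is bonded to one end. Each product is a five-membered ring holding one nitrogen and one carbon-carbon double bond, and the group that differs stays on a ring carbon of that double bond.

Two barriers that lie 1.0 kcal/mol or less apart count as too close to call; both members' barriers are counted from the reactant at its lowest located minimum; the barriers are given at B3LYP-D3(BJ)/def2-SVP, in the gas phase, all of them; each structure is optimised at B3LYP-D3(BJ)/def2-SVP, and the harmonic frequencies are computed on it at the same level; 298.15 K and 1 atm, ideal gas, are the conditions of the free energies.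

In electronic energy the barrier is 9.2 kcal/mol for the trimethylsilyl member and 12.0 kcal/mol for the 2-fluorophenyl member: the two lie 2.8 kcal/mol apart, and the trimethylsilyl member has the lower barrier.

The trimethylsilyl member comes to a barrier of 8.6 kcal/mol in free energy, the 2-fluorophenyl member to one of 11.7 kcal/mol; between the two lies a gap of 3.1 kcal/mol, the trimethylsilyl member being the lower.

The trimethylsilyl member's barrier moves by -0.6 kcal/mol from electronic energy to free energy, the 2-fluorophenyl member's by -0.3 kcal/mol; the 2-fluorophenyl member's barrier less the trimethylsilyl member's makes a gap of +2.8 kcal/mol before the change and of +3.1 kcal/mol after, a move of 0.3 kcal/mol.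

Among 123 counted pairs that 79 reactions of the class form, a gap moves by 0.3 kcal/mol in the median where a barrier moves by 0.3 kcal/mol (sizes alone), and by 0.6 kcal/mol or less in eight pairs of ten; the order that is called in electronic energy, in 61 pairs, stands in free energy in 58, is turned round in none and is too close to call in 3; this pair is among those counted.

With a further pair of the class in view, the gap in electronic energy carries over to free energy as it is, within 0.6 kcal/mol in eight cases of ten; the barriers themselves move no further in this class: 0.3 kcal/mol in the median against 0.3 kcal/mol; the 0.6 kcal/mol comes from the spread of the gaps' moves and says nothing of the error of the harmonic treatment.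

With 0.3 kcal/mol, the move of this pair's gap lies within the allowance of 0.6 kcal/mol; the trimethylsilyl member has the lower barrier in electronic energy and in free energy alike: the order holds.

How often such an estimate holds was counted on some computed cases of the class; for further cases it may hold less often.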